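A: Take the structures as drawn. The amino member is `C/[C:3](=[N:9]\N)[NH:8][CH3:6]`, and its step is `C/[C:3](=[N:9]\N)[NH:8][CH3:6]>>[H]/[N:8]=[C:3](\C)[N:9](N)[CH3:6]`. C3 is the amidine carbon and bears a methyl group. N8 bears a hydrogen and the methyl carbon C6. N9 is doubly bonded to C3 and bears the one group that varies.

B: And the other member?

A: `C/[N:9]=[C:3](\C)[NH:8][CH3:6]`, giving `[H]/[N:8]=[C:3](\C)[N:9](C)[CH3:6]`. The skeleton is the same, with a methyl group on N9 where the other has an amino group.

B: Which bonds change?

A: C6-N9 forms and C6-N8 breaks. C3-N9 drops to a single bond, and N8-C3 rises to a double bond. At the saddle point the reacting atoms C6, N8, C3 and N9 form a ring of four atoms.

B: So the varied group sits directly on an atom that receives a new bond. What would one expect from that?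

A: The forecaster reasoned that the lone pair of the amino group would push up the lone pair on N9. It expected N9 to be the better donor toward the bridging methyl group, so the four-membered transition state should be stabilised. The forecaster thought that conjugation of the amino group in the reactant would offset part of this. It also expected lone pair repulsion in the product to count against the gain. The forecaster judged the two groups to be of like size. It concluded that the donor effect would prevail and that the amino member would have the lower barrier, with a gap that should stay small.

B: Before any energy, the convention.

A: Here it is: barriers are counted from the reactant as the data set optimised it on its own; unless something else is named they are given in electronic energy, in the gas phase, at B3LYP-D3/TZVP. The energies are the RGD1 data set's own, at B3LYP-D3/TZVP; the set assigned each saddle point to its reaction with a trained classifier and reports no path followed from any of them at a DFT level; bond orders and charges are ours, at B3LYP-D3(BJ)/def2-SVP on the data set's geometries.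

B: Now the direction of the effect.

A: The blind forecast that the amino member would have the lower barrier holds: the barrier in electronic energy at B3LYP-D3/TZVP in the gas phase (above the reactant as the data set optimised it on its own) for the methyl member, 70.8 kcal/mol, is higher than that for the amino member, 68.6 kcal/mol.

B: How wide is the gap?

A: From one member to the other, the barrier in electronic energy at B3LYP-D3/TZVP in the gas phase (above the reactant as the data set optimised it on its own) of the amino member lies 2.2 kcal/mol below that of the methyl member. The blind forecast of 3.0 kcal/mol for the gap by which the amino member would lie below the other, both barriers taken in electronic energy at B3LYP-D3/TZVP in the gas phase (above the reactant as the data set optimised it on its own), came out 0.8 kcal/mol too large, which counts as a hit.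

B: Where do the two steps come out in energy?

A: In the calculation, the reaction energy in electronic energy at B3LYP-D3/TZVP in the gas phase (between the molecules of the two sides, each as the data set optimised it on its own) for the methyl member, 0.1 kcal/mol, and that for the amino member, 0.7 kcal/mol, are about the same.

B: Then the saddle points themselves. What do you mean by how far a bond has changed?

A: A word on the measure: bond orders are Wiberg bond orders in the IAO basis, at B3LYP-D3(BJ)/def2-SVP on the data set's geometries. The bond to ask about next is C6-N9, at the nitrogen that bears the varied group, and then C6-N8.

B: Set the members side by side.

A: On those two bonds, the two members are about the same in the mean share of their change in bond order that the two forming and breaking bonds have made, the share of its change in bond order that C6-N9 has made, the share of its change in bond order that C6-N8 has made and the synchronicity, all at the transition state.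

B: And within the amino member?

A: There, at the transition state of the amino member, C6-N9 is less advanced than C6-N8.

B: And the position of the saddle point between the two sides?

A: By the computed bond orders, the transition state is central in both members.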